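Groups around the reacting atoms in `[C@@]12(CC[C@H](O1)[C@H](C)Cc1cc(c([c:4]c21)OC[CH:5]=[CH2:7])C)C>>[CH2:7][C@H:5]1COc2[c:4]1c1c(cc2C)C[C@@H](C)[C@H]2O[C@@]1(CC2)C`: C4, the radical carbon of the aromatic ring, has the oxygen-bearing ring carbon on one side and a ring carbon carrying a quaternary centre on the other. That quaternary centre bears a methyl group and the oxygen of the bridged ring. C5 is the internal alkene carbon, bonded to the methylene next to the ether oxygen, and C7 is the terminal alkene carbon. C5-C4 forms, and C7-C5 becomes a single bond, which puts the radical on C7.

The change drawn is an attack of an aryl radical on an allyl group that makes a five-membered ring.

The forecaster reasoned that the in-plane radical at C4 would be very reactive and poorly stabilised. It expected the new sigma bond to more than repay the lost alkene pi bond, so the transition state should be early and the barrier small. The forecaster thought the flanking quaternary carbon might raise the barrier slightly. It expected a small entropic penalty from frozen rotors on top of the electronic barrier. The forecaster reasoned that the forming C5-C4 bond should be long at an early transition state. Ring constraint should pull it in a little compared with intermolecular additions.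

Now the bonds. The optimised transition state has C5-C4 at 2.29 Å at the saddle point, with C7-C5 measuring 1.35 Å at the saddle point. The forecast of 2.30 Å for C5-C4 is 0.01 Å longer than the calculated value. Beside these stand C7-C5 at 1.32 Å at the path's start, C5-C4 at 1.53 Å in the path's last minimum and C7-C5 at 1.49 Å at the product end of the path.

Next, how high the step is. Both energies and geometries were obtained with a neural network potential, OrbMol v2. For the energies, gas-phase free energy (Grimme's treatment of low modes, at 298 K and 1 atm) is meant, counted from the starting minimum. The calculation puts a 4.9 kcal/mol barrier on this ring closure. The blind guess of 6.0 kcal/mol for the barrier lies 1.1 kcal/mol over the calculated value. For the step as a whole there is a -27.9 kcal/mol reaction energy from one end of the path to the other. The path was followed from a single initial conformer. The potential was trained to match ωB97M-V with def2-TZVPD.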